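Which bonds have to be made and broken in `COC(=O)Oc1cccc([C:6]#[N+:9][S-:5])c1.Cl[C:4]#[CH:7]>>COC(=O)Oc1cccc(-[c:6]2[n:9][s:5][cH:7][c:4]2Cl)c1`?

Two bonds have to be made, C6-C4 and S5-C7. None has to be broken outright: C6-N9 and C4-C7 remain and lose bond order, each drawn as a triple bond on the left and as a ring bond on the right. As drawn, from left to right, this step is a 1,3-dipolar cycloaddition of a nitrile sulfide to an alkyne.

Take the two molecules on the left one at a time. The nitrile sulfide holds a chain of three atoms, C6, N9 and S5, drawn with a triple bond from C6 to N9, a formal plus charge on N9 and a formal minus charge on S5. S5 is the open end of the chain and carries nothing further. C6, the other end, carries a benzene ring. That ring has a second substituent, meta to C6: an oxygen bearing a methoxycarbonyl group, a methyl carbonate. This group stands outside the reacting atoms and is drawn the same on both sides.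

The partner is chloroacetylene, an alkyne of two carbons joined by the triple bond C4-C7. C4 carries the chlorine and C7 carries the hydrogen. Each end of the chain is joined to one end of the alkyne: C6 to the chlorine-bearing C4, and S5 to the hydrogen-bearing C7.

The product has a new five-membered ring, an isothiazole, and the formal charges of the chain are gone. In that ring C6 bears the benzene ring, C4 the chlorine and C7 the hydrogen, while S5 now stands between N9 and C7.

Both barriers count from the separated molecules, at B3LYP-D3(BJ)/def2-SVP, with geometries and harmonic frequencies of that level, as ideal gases at 298.15 K and 1 atm each; in this class two molecules meet at the saddle point. Added here are the changes in zero-point energy and thermal enthalpy and the entropy term, which is minus the temperature times the change in entropy. 8.0 kcal/mol in electronic energy, 19.5 kcal/mol in free energy: a correction of +11.5 kcal/mol. Two molecules become one unit at the saddle point, so free motion turns into vibration: the entropy term alone comes to +11.6 kcal/mol. Over 337 counted reactions of the class: a median of +12.0 kcal/mol, +10.6 kcal/mol to +13.8 kcal/mol for four in five; here it lies inside that range. A margin of 1.8 kcal/mol around the electronic barrier plus 12.0 kcal/mol took in at least four in five of these reactions: keep it for a further reaction. Here: 8.0 kcal/mol plus 12.0 kcal/mol makes 20.0 kcal/mol, against 19.5 kcal/mol computed: 0.5 kcal/mol apart, inside the margin.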